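`[CH2:6]=[CH2:5].C[NH:2][C:1]1=[C:8]=[CH:3]1`

Two bonds have to be made and two have to be broken in this case. C6-H2 forms and C5-C3 forms; N2-H2 breaks and C3-C1 breaks. The partners are ethene, `[CH2:6]=[CH2:5]`, and a methylamino-substituted ring of three carbon atoms, `C[NH:2][C:1]1=[C:8]=[CH:3]1`. The product is the open chain `C[N:2]=[C:1]=[C:8]=[CH:3][CH2:5][CH3:6]`.

The drawn structures fix the connectivity. In the ring compound C1 carries the nitrogen N2, and N2 carries H2 and a methyl group. C1, C8 and C3 make up the ring, and C3 bears one hydrogen atom. In the product, C3 is joined to C5, the former H2 sits on C6, and N2, C1, C8 and C3 stand in a row of cumulated double bonds. The link between C5 and C6, double in ethene, is drawn single in the product. The ring is opened, and ethene has become the ethyl end of the chain. The atoms N2, H2, C6, C5, C3 and C1 are the ones that trade partners, and at the transition state the reacting atoms form a ring of six atoms.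

The drawings leave several things open. Where on the path does the transition state lie? How high is it? Do the hydrogen shift, the new carbon-carbon bond and the ring opening run as one event, or one after the other? These questions are taken up along the computed path, from the reactant end to the product end.

Two conventions come beforehand. For the energies, what follows is electronic energy at B3LYP-D3(BJ)/def2-SVP in the gas phase wherever nothing else is named, with each barrier counted from the complex of the two partners. For the bonding, the bond orders are of Wiberg's kind, in the IAO basis.

The place to begin is the reactant end of the stretch, where the points of interest are the distance of H2 from C6, the distance of C5 from C3, and the state of the ring bond. In the calculation, 2% into the stretch of the path in which the bonds change, the electronic energy at B3LYP-D3(BJ)/def2-SVP in the gas phase stands at 23.1 kcal/mol above the complex of the two partners; C6-H2 is 1.86 Å long (bond order 0.06), C5-C3 is 2.33 Å long (0.09), N2-H2 is 1.02 Å long (0.82), C3-C1 is 1.35 Å long (1.34).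

Next comes the location of the saddle point. According to the computed path, the transition state lies at 22% of the stretch of the path in which the bonds change. Its height is a barrier in electronic energy above the complex of the two partners at B3LYP-D3(BJ)/def2-SVP in the gas phase that comes to 47.7 kcal/mol. A single-point treatment on the same geometry returns a barrier in electronic energy above the complex of the two partners at ωB97M-V/def2-TZVP//B3LYP-D3(BJ)/def2-SVP in the gas phase that comes to 56.0 kcal/mol.

How do the four changes stand relative to one another there? For the hydrogen, at the transition state, N2-H2 and C6-H2 are about equally far along. For the ring, at the transition state, C3-C1 is less advanced than C5-C3.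

Beyond the saddle point the matter to look at is the ring bond, set beside the two bonds to H2 and the link from ethene to C3. The calculation shows that 51% into the stretch of the path in which the bonds change, the electronic energy at B3LYP-D3(BJ)/def2-SVP in the gas phase stands at 29.8 kcal/mol above the complex of the two partners; C6-H2 is 1.10 Å long (bond order 0.89), C5-C3 is 1.76 Å long (0.84), N2-H2 is 1.85 Å long (0.06), C3-C1 is 1.58 Å long (0.70).

What remains is the question of sequence, so far as the calculation settles it. On the overall form, along the path the bonds change in one stage. For the hydrogen departure and the ring opening, along the path N2-H2 changes before C3-C1. For the two carbon-carbon events, along the path C5-C3 changes before C3-C1.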